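`C[SiH:3](C)[O:1]/[CH:9]=[CH:7]\[CH:4]=[N:8]\c1ccccc1Cl`

Start with what sits where. O1 carries a dimethylsilyl group with its silicon, Si3, and N8 carries an aryl ring with a chlorine in the ortho position. Between them runs the carbon chain C9, C7, C4. Here is the whole step as drawn: `C[SiH:3](C)[O:1]/[CH:9]=[CH:7]\[CH:4]=[N:8]\c1ccccc1Cl>>C[SiH:3](C)[N:8](c1ccccc1Cl)/[CH:4]=[CH:7]\[CH:9]=[O:1]`.

What has to change? N8-Si3 forms and O1-Si3 breaks. C4-C7 and C9-O1 each rise to a double bond, while N8-C4 and C7-C9 each drop to a single bond. As drawn, from left to right, this step is a 1,5-shift of a silyl group from oxygen to nitrogen.

How high would you put the barrier from the structures alone? The forecaster pictured silicon bridging O1 and N8 at once. It reasoned that the chain must pucker while silicon expands its coordination. It expected a real cost from both.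

And the balance of the step? The forecaster weighed two effects. It reasoned that silicon binds oxygen more strongly than nitrogen. It thought the new carbonyl bond very strong. It judged the silicon preference for oxygen to be the stronger effect, and it expected the product to lie above the reactant.

Now to the calculation. Barriers are counted from the reactant at its lowest located minimum; unless something else is named they are given in electronic energy, in the gas phase, at ωB97M-V/def2-TZVP//B3LYP-D3(BJ)/def2-SVP. For this step the calculation gives a barrier in electronic energy above the reactant at its lowest located minimum at ωB97M-V/def2-TZVP//B3LYP-D3(BJ)/def2-SVP in the gas phase that comes to 5.0 kcal/mol. On the height of this saddle point: the blind forecast of 27.0 kcal/mol for the barrier in electronic energy above the reactant at its lowest located minimum at ωB97M-V/def2-TZVP//B3LYP-D3(BJ)/def2-SVP in the gas phase was 22.0 kcal/mol too high.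

But which energy do you mean when you say "the barrier"? Put in zero-point energy and you arrive at a barrier in electronic energy with zero-point energy above the reactant at its lowest located minimum at ωB97M-V/def2-TZVP//B3LYP-D3(BJ)/def2-SVP in the gas phase that comes to 5.3 kcal/mol. Switch to enthalpy and you have a barrier in enthalpy above the reactant at its lowest located minimum at ωB97M-V/def2-TZVP//B3LYP-D3(BJ)/def2-SVP in the gas phase that comes to 4.5 kcal/mol. The harmonic treatment brings you to a barrier in free energy (harmonic, 1 atm) above the reactant at its lowest located minimum at ωB97M-V/def2-TZVP//B3LYP-D3(BJ)/def2-SVP in the gas phase that comes to 6.7 kcal/mol. Treat the low modes after Grimme and you read a barrier in free energy (low modes after Grimme, 1 atm) above the reactant at its lowest located minimum at ωB97M-V/def2-TZVP//B3LYP-D3(BJ)/def2-SVP in the gas phase that comes to 6.3 kcal/mol.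

What about the standard state? The standard state of a free energy for dissolved species is the fixed concentration at which each species is counted. On that footing the harmonic treatment shows a barrier in free energy (harmonic, 1 M) above the reactant at its lowest located minimum at ωB97M-V/def2-TZVP//B3LYP-D3(BJ)/def2-SVP in the gas phase that comes to 6.7 kcal/mol. With the low modes after Grimme, the calculation has a barrier in free energy (low modes after Grimme, 1 M) above the reactant at its lowest located minimum at ωB97M-V/def2-TZVP//B3LYP-D3(BJ)/def2-SVP in the gas phase that comes to 6.3 kcal/mol.

Where do you start the count? The path has a starting point of its own, and from there you find a barrier in electronic energy above the minimum at the reactant end of the path at ωB97M-V/def2-TZVP//B3LYP-D3(BJ)/def2-SVP in the gas phase that comes to 5.0 kcal/mol.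

So where does the step lead? The path closes with a 2.0 kcal/mol reaction energy in electronic energy between the minima at the two ends of the path at ωB97M-V/def2-TZVP//B3LYP-D3(BJ)/def2-SVP in the gas phase. The step also carries a 1.2 kcal/mol reaction energy in electronic energy between the minima at the two ends of the path at B3LYP-D3(BJ)/def2-SVP in the gas phase. The two sides show a 2.0 kcal/mol reaction energy in electronic energy between the separate, relaxed molecules of the two sides at ωB97M-V/def2-TZVP//B3LYP-D3(BJ)/def2-SVP in the gas phase. The blind forecast of 4.0 kcal/mol for the reaction energy in electronic energy between the separate, relaxed molecules of the two sides at ωB97M-V/def2-TZVP//B3LYP-D3(BJ)/def2-SVP in the gas phase was 2.0 kcal/mol too high, which counts as a hit.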